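What becomes of this sultine, bond by bond, when it gives up sulfur dioxide? Start with the groups on the reacting atoms, as drawn in `O=[S@@:9]1[CH2:5][C:3](c2ccncc2)=[CH:1][CH2:7][O:6]1>>O=[S:9]=[O:6].c1cc([C:3](=[CH2:5])[CH:1]=[CH2:7])ccn1`. The sulfur S9 carries a doubly bonded oxygen beside its ring bonds to C5 and O6. C3 carries a pyridyl group, attached through the ring carbon opposite the pyridine nitrogen. C5 and C7 are methylene carbons, and C1 bears one hydrogen. The step drawn here, read from left to right, is a retro-hetero-Diels-Alder loss of sulfur dioxide from a sultine to a diene. The reactant `O=[S@@:9]1[CH2:5][C:3](c2ccncc2)=[CH:1][CH2:7][O:6]1` is a six-membered ring of S9, C5, C3, C1, C7 and O6, with its one carbon-carbon double bond between C3 and C1. Two bonds break, C5-S9 and C7-O6. C5-C3 and C1-C7 each rise to a double bond, C3-C1 drops to a single bond, and O6-S9 rises to a double bond. The new molecules are `O=[S:9]=[O:6]`, where S9 bears two doubly bonded oxygens and no carbon, and the open-chain diene `C=CC(=C)c1ccncc1`. The transition state of this step is endo, and its reacting atoms form a ring of six atoms. The two barriers are taken from the reactant at its lowest located minimum; one level serves throughout, B3LYP-D3(BJ)/def2-SVP, for geometries and harmonic frequencies too; free energies are for an ideal gas at 1 atm, 298.15 K; in this class one molecule passes through the saddle point. A free energy of activation holds more than the electronic barrier: the changes in zero-point energy and thermal enthalpy, and the entropy change times minus the temperature. -1.8 kcal/mol: that is the correction of this step, whose barrier is 19.5 kcal/mol in electronic energy and 17.7 kcal/mol in free energy. One molecule keeps its translation and nearly all its rotation: the entropy term alone comes to -0.1 kcal/mol. Among 324 steps of this class the correction runs from -2.3 kcal/mol to -1.2 kcal/mol in four cases of five, with -1.9 kcal/mol as its median; the step told here lies inside that range. A margin of 0.7 kcal/mol around the electronic barrier less 1.9 kcal/mol took in at least four in five of these steps: keep it for a further step. On this step the rule predicts 17.6 kcal/mol, the calculation finds 17.7 kcal/mol, 0.1 kcal/mol away, inside the margin.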